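`CN(C)C(=O)c1ccc(-[c:4]2[n:5][s:7][c:1](=O)[o:2]2)o1`

Bonds to track: C4-O2 and S7-C1 have to break, and both sit in the ring of the left-hand molecule in `CN(C)C(=O)c1ccc(-[c:4]2[n:5][s:7][c:1](=O)[o:2]2)o1>>CN(C)C(=O)c1ccc([C:4]#[N+:5][S-:7])o1.O=[C:1]=[O:2]`.

The step drawn here, read from left to right, is a loss of carbon dioxide from a 1,3,4-oxathiazol-2-one to a nitrile sulfide.

Left side, one molecule, `CN(C)C(=O)c1ccc(-[c:4]2[n:5][s:7][c:1](=O)[o:2]2)o1`: a ring of five atoms, running C4, N5, S7, C1, O2 and back to C4. C4 carries no hydrogen; its neighbours are N5, O2 and a furan carbon next to the furan oxygen. N5 has C4 and S7 as its neighbours, and S7 has N5 and C1. C1 sits between S7 and O2 and also carries an exocyclic carbonyl oxygen, an atom without a label. The furan is substituted at both carbons flanking its oxygen: one holds C4, the other holds the dimethylamide group, attached through its carbonyl carbon, with two methyl groups on the amide nitrogen.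

Right side, two molecules. The first, `CN(C)C(=O)c1ccc([C:4]#[N+:5][S-:7])o1`, is an open chain running from the furan carbon through C4 and N5 to a terminal S7. N5 bears a formal plus charge and S7 a formal minus charge, which leaves the molecule neutral overall. The second, `O=[C:1]=[O:2]`, is carbon dioxide, with C1 in the middle between O2 and the former carbonyl oxygen. The drawing has no new bond between atoms that were unbonded on the left. C4-N5 is drawn double in the ring and triple in the open chain. C1-O2 rises to a double bond.

Electronic energies in the gas phase are used throughout; reaction energies are differences between the separate, relaxed molecules of the two sides; one set of geometries, optimised at B3LYP-D3(BJ)/def2-SVP, serves both levels.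

For this step the calculation gives a reaction energy of 8.9 kcal/mol at B3LYP/def2-SVP and of 13.5 kcal/mol at B3LYP-D3(BJ)/def2-SVP; that is a shift of +4.6 kcal/mol.

Within the class, over 261 counted steps, the median shift is +4.8 kcal/mol, with eight of ten between +4.5 kcal/mol and +5.3 kcal/mol; this step, one of those counted, lies inside that span.

As to a further step of the class, add 4.8 kcal/mol to the value at B3LYP/def2-SVP, and the result estimates that step's reaction energy at B3LYP-D3(BJ)/def2-SVP, give or take 0.5 kcal/mol (how far that span reaches from its median); what the margin covers is the shift's spread among the counted steps, not the error of either level.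

Applied to this step, the rule turns 8.9 kcal/mol into 13.7 kcal/mol (plus 4.8 kcal/mol); the value computed at B3LYP-D3(BJ)/def2-SVP is 13.5 kcal/mol; the difference, 0.2 kcal/mol, is inside the margin.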